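`C[C@H:1]1[O:7][C:4](=O)[CH2:2][CH:3]=[C:8]1c1cccc(C#N)c1`

The reactant has one non-aromatic ring of six members: C1, O7, C4, C2, C3 and C8. C1 carries a methyl group and a hydrogen, and it is bonded to the ring oxygen O7. C4 is the carbonyl carbon of the ring ester, with O7 on one side and the methylene carbon C2 on the other. C3 carries one hydrogen and shares the ring double bond with C8, and C8 also bears an aryl ring with a cyano group on it. The step as drawn is `C[C@H:1]1[O:7][C:4](=O)[CH2:2][CH:3]=[C:8]1c1cccc(C#N)c1>>C/[CH:1]=[C:8](\c1cccc(C#N)c1)[CH:3]=[CH2:2].O=[C:4]=[O:7]`. The step drawn here, read from left to right, is a retro-hetero-Diels-Alder loss of carbon dioxide from a 3,6-dihydro-2-pyranone to a diene.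

Two bonds break, C2-C4 and C1-O7, and C4 leaves with O7 and the carbonyl oxygen as carbon dioxide. O7-C4 rises to a double bond. In the drawn diene, C2-C3 and C1-C8 rise to double bonds, and C3-C8 drops to a single bond. The methyl group is still on C1 there, and the aryl ring is still on C8. The drawing leaves open how high the pass between the two sides lies, what its position on the path is, and how the two breaking bonds share the change.

In what follows, bond orders are Wiberg bond orders in the IAO basis. For the energies, barriers are counted from the minimum at the reactant end of the path; unless something else is named they are given in electronic energy, in the gas phase, at B3LYP-D3(BJ)/def2-SVP.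

Attention now goes to C1-O7 and C2-C4. At 24% of the stretch of the path in which the bonds change the electronic energy at B3LYP-D3(BJ)/def2-SVP in the gas phase is 26.7 kcal/mol above the minimum at the reactant end of the path, with C2-C4 at 1.56 Å (bond order 0.90), C1-O7 at 1.87 Å (0.65).

Where does the transition state lie? The transition state comes at 53% of the stretch of the path in which the bonds change, and judged by how far the bond changes have come, the transition state is central.

How high is that transition state? The calculation gives a 37.0 kcal/mol barrier in electronic energy above the minimum at the reactant end of the path at B3LYP-D3(BJ)/def2-SVP in the gas phase, with a 42.3 kcal/mol barrier in electronic energy above the minimum at the reactant end of the path at ωB97M-V/def2-TZVP//B3LYP-D3(BJ)/def2-SVP in the gas phase beside it.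

Do the two bonds change together or one after the other? Along the path C1-O7 changes before C2-C4. In terms of position on the path, C1-O7 reaches half of its change at 40% of the stretch of the path in which the bonds change, and C2-C4 reaches half of its change at 61% of that stretch. Along the path the bonds change in one stage.

Beyond the transition state, the bonds to read are again C1-O7 and C2-C4. At 75% of the stretch of the path in which the bonds change the electronic energy at B3LYP-D3(BJ)/def2-SVP in the gas phase is 30.3 kcal/mol above the minimum at the reactant end of the path, with C2-C4 at 2.06 Å (bond order 0.27), C1-O7 at 2.34 Å (0.08).

At 75% of that stretch the path is not yet at its end: the energy there lies 29.5 kcal/mol above the minimum at the product end of the path. The step as a whole has a 0.8 kcal/mol reaction energy in electronic energy between the minima at the two ends of the path at B3LYP-D3(BJ)/def2-SVP in the gas phase.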